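A: Start with the ring of `COC(=O)[C:4]1=[C:9](Oc2ccccc2)[CH2:3][S:6](=O)(=O)[CH2:8]1`: five atoms, namely C4, C9, C3, S6 and C8.

B: What hangs on those atoms?

A: C4 carries the methyl ester group and C9 the phenoxy group, and a ring double bond joins these two carbons.

B: And the other three?

A: C3 and C8 are methylene carbons, C3 next to the phenoxy-bearing C9 and C8 next to the ester-bearing C4. Both are bound to S6, which carries two oxo oxygens.

B: So the sulfur sits between two methylene carbons, and the two sides of the ring differ. What is the reaction?

A: As drawn, it is `COC(=O)[C:4]1=[C:9](Oc2ccccc2)[CH2:3][S:6](=O)(=O)[CH2:8]1>>COC(=O)[C:4]([C:9](Oc1ccccc1)=[CH2:3])=[CH2:8].O=[S:6]=O`.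

B: Which bonds must change to get there?

A: C3-S6 and C8-S6 break, and S6 goes off with its two oxygens as sulfur dioxide, `O=S=O`.

B: That leaves four carbons in a row: C3, C9, C4 and C8.

A: Yes, and their double bonds rearrange. C3-C9 rises to a double bond, C4-C8 rises to a double bond, and C9-C4 drops to a single bond. The result is the diene `[CH2:3]=[C:9](Oc1ccccc1)[C:4](=[CH2:8])C(=O)OC`, with methylene ends C3 and C8 and with the phenoxy and ester groups on the inner carbons C9 and C4.

B: Does any hydrogen or group change its carbon?

A: None does. The ester group stays on C4, the phenoxy group stays on C9, and each methylene carbon keeps its two hydrogens. All of this is one step, with one saddle point.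

B: How high is the climb to it?

A: Each number in a solvent rests on single points at the gas-phase geometries, in electronic energy at B3LYP-D3(BJ)/def2-SVP, and is set against the gas phase; the barrier is counted from the minimum at the reactant end of the path; up to 0.5 kcal/mol counts as about the same. For the loss of S6 and its two oxygens from the ring, the calculation finds a barrier of 19.0 kcal/mol in the gas phase.

B: With the conductor-like model, acetonitrile raises the barrier by 1.3 kcal/mol; toluene raises it by 0.8 kcal/mol.

A: With SMD, acetonitrile raises the barrier by 1.3 kcal/mol; toluene raises it by 0.9 kcal/mol.

B: The conductor-like model and SMD lie within 0.5 kcal/mol of each other in the barrier, for each solvent.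

A: The charges are IAO charges.

B: The labelled atoms are the five ring atoms C3, C4, C8, C9 and S6 as drawn; at them C3-S6 and C8-S6 break, C3-C9 and C4-C8 rise to double bonds, and C9-C4 drops to a single bond.

A: Signs aside, the labelled atoms bear 0.67 e less charge at the transition state than at the reactant end of the path.

B: Take 100 steps computed alike whose labelled atoms bear over 0.10 e less charge, signs aside, at the transition state: acetonitrile in the conductor-like model lowers the barrier in 31 of them, leaves it about the same in 35 and raises it in 34; this step is among the 34 with the higher barrier; in SMD acetonitrile raises this step's barrier. This step's gas-phase barrier is better taken from ωB97M-V/def2-TZVP, which on the same geometries gives 33.5 kcal/mol.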